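`CC(C)/[CH:6]=[S+:1]/[O-:2].C[C:4]#[CH:7]>>CC(C)[C@@H:6]1[S:1][O:2][CH:7]=[C:4]1C`

`CC(C)/[CH:6]=[S+:1]/[O-:2].C1CC1[C:4]#[CH:7]>>CC(C)[C@H:6]1[S:1][O:2][CH:7]=[C:4]1C1CC1`

Each of the two reactions drawn here, read from left to right, is a 1,3-dipolar cycloaddition of a sulfine (a thiocarbonyl oxide) to an alkyne.

One group is swapped between the two drawings: the methyl member has a methyl group on C4 of the alkyne, and the cyclopropyl member has a cyclopropyl group there, a three-carbon ring joined to C4 through one of its carbons. Everything else is shared. The other molecule is the same sulfine in both: C6 carries one hydrogen and an isopropyl group and is double-bonded to S1, and S1 bears a formal plus charge and is bonded to O2, which bears a formal minus charge. The alkyne is terminal: C7 carries a hydrogen and is triple-bonded to C4. In both reactions two bonds form, C6-C4 and O2-C7. C6-S1 drops to a single bond, and C4-C7, triple in the alkyne, is a double bond in the product. As drawn, no bond breaks outright, and the product carries no formal charges. The changed group sits directly on an atom that gains a bond: C4, the carbon that takes up C6. Each product is a five-membered ring of C6, S1, O2, C7 and C4, with the isopropyl group on C6 and the methyl or cyclopropyl group on C4.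

The kind of energy and the medium stay the same throughout: electronic energy, in the gas phase; both levels are asked on one set of geometries, optimised at B3LYP-D3(BJ)/def2-SVP; which barrier is the lower is said only for gaps over 1.0 kcal/mol; either member's barrier starts from the separated molecules.

For the methyl member the barrier at B3LYP-D3(BJ)/def2-SVP is 13.8 kcal/mol, for the cyclopropyl member it is 12.7 kcal/mol; between the two lies a gap of 1.1 kcal/mol, the cyclopropyl member being the lower.

The methyl member comes to a barrier of 24.5 kcal/mol at ωB97M-V/def2-TZVP, the cyclopropyl member to one of 23.4 kcal/mol: the cyclopropyl member has the lower one, by 1.1 kcal/mol.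

Set against B3LYP-D3(BJ)/def2-SVP, ωB97M-V/def2-TZVP moves the methyl member's barrier by +10.7 kcal/mol and the cyclopropyl member's by +10.7 kcal/mol: taken as the cyclopropyl member's barrier less the methyl member's, the gap is -1.1 kcal/mol before the change and after, no move to the tenth.

Among 562 counted pairs that 457 reactions of the class form, a gap moves by 0.5 kcal/mol in the median where a barrier moves by 10.3 kcal/mol (sizes alone), and by 1.1 kcal/mol or less in eight pairs of ten; among the 276 pairs with a called gap at B3LYP-D3(BJ)/def2-SVP the order is the same at ωB97M-V/def2-TZVP for 214, the other way round for none and too close to call for 62; this pair is one of those counted.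

Should a further pair of this class come up, take the gap at B3LYP-D3(BJ)/def2-SVP as the estimate of the gap at ωB97M-V/def2-TZVP, usually to within 1.1 kcal/mol; a single barrier is another matter: its median move, 10.3 kcal/mol, is at least twice the gap's, 0.5 kcal/mol; the 1.1 kcal/mol comes from the spread of the gaps' moves and holds nothing of the error of either level.

This pair's own move of the gap, 0.0 kcal/mol, lies within the 1.1 kcal/mol of eight in ten; the pair's order holds: the cyclopropyl member has the lower barrier at B3LYP-D3(BJ)/def2-SVP and at ωB97M-V/def2-TZVP.

How often such an estimate holds was counted on some computed cases of the class; for further cases it may hold less often.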